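`Cc1c[nH:6][c:3](C)[cH:5]1`

Question: for the shift of H5 from C5 to C3 in `Cc1c[nH:6][c:3](C)[cH:5]1`, giving `CC1=[C-][C@H](C)N[CH+]1`, how high is the barrier, and what does the transition state look like?

The forecaster thought at once of a hydrogen that migrates between two neighbouring ring carbons, with no outside partner involved. It pictured H5 bridging C3 and C5 in a three-centre arrangement. As drawn, the C5-H5 bond breaks and the C3-H5 bond forms. C3 carries a methyl group and is bonded to N6, and in the product it holds four substituents. The product is drawn with a negative formal charge on C5 and a positive one on the ring carbon on the other side of N6.

The forecaster reasoned that the product would give up the cyclic conjugation of the reactant and would carry separated charges, so that it should lie high above the reactant. It reasoned, mistakenly, that a hydrogen shift of this kind should be intrinsically poor because the migrating hydrogen would have only one orbital to offer to two carbon lobes; in fact that spherical orbital can overlap well with both at once. The forecaster thought the methyl group on C3 and the lone pair on N6 would help only slightly. A very high barrier was therefore expected. Because the step should cost so much energy, the forecaster expected a transition state that would look like the product. The new bond to C3 should then be close to its final length, while the old bond to C5 should be clearly stretched yet still bridging.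

Now the calculation. The reacting atoms C3, C5 and H5 form a ring of three atoms at the saddle point, and the path has a single stage. The geometry there shows lengths of 1.22 Å for C3-H5 and 1.45 Å for C5-H5 at the transition state. For reference, the calculation gives C5-H5 measuring 1.09 Å at the reactant end of the path and C3-H5 measuring 1.11 Å at the product end of the path. The saddle point carries a single imaginary frequency of 863i cm-1.

On the electronic side, the charges are IAO charges and the bond orders are of Wiberg's kind, in the IAO basis, at B3LYP-D3(BJ)/def2-SVP. The calculation finds that C3-H5 has made 64% of its change in bond order at the transition state and that C5-H5 has made 68% of its change in bond order. The migrating hydrogen bears a charge of 0.22 e on H5, and its old partner bears a charge of -0.35 e on C5.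

For the energies, unless something else is named, an energy here is an electronic energy at ωB97M-V/def2-TZVP on geometries from B3LYP-D3(BJ)/def2-SVP in the gas phase, and a barrier is counted from the minimum at the reactant end of the path. The calculation gives a reaction energy of 64.9 kcal/mol in electronic energy between the minima at the two ends of the path at ωB97M-V/def2-TZVP//B3LYP-D3(BJ)/def2-SVP in the gas phase. For the climb it gives a barrier of 72.1 kcal/mol in electronic energy above the minimum at the reactant end of the path at ωB97M-V/def2-TZVP//B3LYP-D3(BJ)/def2-SVP in the gas phase.

The verdicts come guess by guess. On the barrier: the blind forecast of 68.0 kcal/mol for the barrier in electronic energy above the minimum at the reactant end of the path at ωB97M-V/def2-TZVP//B3LYP-D3(BJ)/def2-SVP in the gas phase came out 4.1 kcal/mol too low. On the forming bond: the blind forecast of 1.30 Å for C3-H5 at the transition state came out 0.08 Å too long, which counts as a hit. On the breaking bond: the forecast of 1.42 Å for C5-H5 came out 0.03 Å too short, which counts as a hit. On the position of the saddle point: the blind forecast that the transition state would be late holds: the saddle point is late.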